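The reactant `c1ccc([C:8]2=[N:1][C@@H:5](C3CC3)[CH2:2]2)cc1` carries a phenyl group on C8 and a cyclopropyl group on C5. Both of these carbons belong to a four-membered ring whose other members are N1 and the methylene carbon C2, and the ring holds one double bond, the one between C8 and N1. C5 is the stereocentre as drawn: it bears N1, C2, the cyclopropyl group and one hydrogen. C2 bears its two hydrogens and stands between C5 and C8. The phenyl group thus sits on a carbon of the double bond, and the cyclopropyl group sits on the saturated carbon next to nitrogen, at one end of the ring bond between C2 and C5.

The product as drawn is `c1ccc([C:8](/[N:1]=[CH:5]/C2CC2)=[CH2:2])cc1`, an open chain running C2, C8, N1, C5 with a double bond at each end. One molecule goes in and one comes out, and the two drawings give the bookkeeping. C2-C5 breaks, and the ring opens there. C8-N1 drops to a single bond. C2-C8 rises to a double bond. N1-C5 rises to a double bond. No hydrogen moves and both drawings carry no formal charge, so two electron pairs change place: that of the broken ring bond and the second pair between C8 and N1. The phenyl group stays on C8, which is doubly bonded on both sides, to N1 in the reactant and to C2 in the product. The cyclopropyl group stays on C5, its three-membered ring intact. C5 ends as a doubly bonded carbon with one hydrogen, so the stereocentre of the reactant is absent from the product.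

How high does the saddle point between these two structures lie?

Each number in a solvent rests on single points at the gas-phase geometries, in electronic energy at B3LYP-D3(BJ)/def2-SVP, and is set against the gas phase; the barrier is counted from the minimum at the reactant end of the path; up to 0.5 kcal/mol counts as about the same. The calculation gives this ring opening a barrier of 30.0 kcal/mol in the gas phase. For acetonitrile, the conductor-like model raises the barrier by 0.2 kcal/mol; SMD raises it by 0.8 kcal/mol: the first counts as about the same as in the gas phase. For toluene, the conductor-like model raises the barrier by 0.1 kcal/mol; SMD raises it by 0.6 kcal/mol: the first counts as about the same as in the gas phase. In the conductor-like model the barrier comes out about the same in acetonitrile and in toluene: 0.1 kcal/mol apart. By charge is meant the IAO charge. The labelled atoms are C2, C5, C8 and N1, the four ring atoms of the reactant as drawn: at them C2-C5 breaks, C8-N1 drops to a single bond, and C2-C8 and N1-C5 each rise to a double bond. The labelled atoms bear 0.11 e more charge, whatever its sign, at the transition state than at the reactant end of the path. Of every 100 steps computed alike whose labelled atoms bear over 0.10 e more charge, signs aside, at the transition state, acetonitrile in the conductor-like model lowers the barrier in 64, leaves it about the same in 21 and raises it in 15: this step is one of the 21 with about the same barrier; in SMD acetonitrile raises this step's barrier.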